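`[CH2:6]=[NH+:4][CH2-:8].CC/[CH:5]=[CH:7]/C`

The ring in which the bonds change has five atoms: C6, N4 and C8 come from `[CH2:6]=[NH+:4][CH2-:8]`, while C5 and C7 come from `CC/[CH:5]=[CH:7]/C`. The reaction as drawn is `[CH2:6]=[NH+:4][CH2-:8].CC/[CH:5]=[CH:7]/C>>CC[C@H:5]1[CH2:8][NH:4][CH2:6][C@@H:7]1C`. The three-atom partner carries a formal positive charge on N4 and a formal negative charge on C8, and a double bond joins C6 to N4. Both of its ends are methylene carbons. The alkene bears an ethyl group on C5 and a methyl group on C7, and these two groups are drawn trans across the double bond.

Two bonds form, C6-C7 and C8-C5, and these close the ring. C6-N4 drops to a single bond, and C7-C5 drops to a single bond. Both rival paths make these same two new bonds. The fork lies in the shape of the transition state: path 1 is endo and path 2 is exo, with the methyl group as the reference. Path 1 ends in `CC[C@H:5]1[CH2:8][NH:4][CH2:6][C@@H:7]1C` and path 2 in `CC[C@@H:5]1[CH2:8][NH:4][CH2:6][C@H:7]1C`, with opposite configuration drawn at C5 and at C7. These are mirror images, and the hand drawn is arbitrary: each path gives both enantiomers.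

Several matters stay open. How long are the two new bonds at each transition state? How far has each of them come? How high is each barrier, and can the two be told apart?

Path 1 comes first, and its optimised structure has 2.45 Å for C6-C7 and 2.51 Å for C8-C5 at the transition state of path 1. Progress along a bond needs a definition: bond orders are Wiberg bond orders in the IAO basis, at B3LYP-D3(BJ)/def2-SVP. On that measure, C6-C7 and C8-C5 are about equally far along at the transition state of path 1. Path 2 comes next, and its optimised structure shows 2.51 Å for C6-C7 and 2.44 Å for C8-C5 at the transition state of path 2. The same question put to this structure has a plain answer: at the transition state of path 2, C8-C5 and C6-C7 are about equally far along. And where on each path does the saddle point lie? The transition state is early in both paths.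

Now the heights. Here the level is ωB97M-V/def2-TZVP//B3LYP-D3(BJ)/def2-SVP in the gas phase, energies are told in electronic energy and a barrier is measured from the separated molecules, save where something else is named. In the calculation, the barrier in electronic energy above the separated molecules at ωB97M-V/def2-TZVP//B3LYP-D3(BJ)/def2-SVP in the gas phase on path 1, 2.5 kcal/mol, and that on path 2, 2.5 kcal/mol, are about the same. Written as a gap, the barrier in electronic energy above the separated molecules at ωB97M-V/def2-TZVP//B3LYP-D3(BJ)/def2-SVP in the gas phase of path 2 and that of path 1 lie 0.0 kcal/mol apart, which counts as about the same. Between the endo and the exo route, path 2 and path 1 lie too close to name a winner.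

What, then, sets the two saddle points apart in their geometry? Take C6-C7: C6-C7 at the transition state of path 2, 2.51 Å, is longer than that bond at the transition state of path 1, 2.45 Å. For the other new bond, C8-C5 at the transition state of path 1, 2.51 Å, is longer than that bond at the transition state of path 2, 2.44 Å. Inside each structure, the two new bonds can be set against each other as well: C6-C7 at the transition state of path 1, 2.45 Å, is shorter than C8-C5, 2.51 Å, and C6-C7 at the transition state of path 2, 2.51 Å, is longer than C8-C5, 2.44 Å. On the progress of these bonds, the two paths are about the same in the share of its change in bond order that C6-C7 has made and the share of its change in bond order that C8-C5 has made, all at the transition state. Turning from the saddle points to the two sides of the reaction, the reaction energy in electronic energy between the separate, relaxed molecules of the two sides at ωB97M-V/def2-TZVP//B3LYP-D3(BJ)/def2-SVP in the gas phase on path 1, -71.5 kcal/mol, and that on path 2, -71.5 kcal/mol, are about the same. One comparison remains, at the level used for the geometries, where the barrier in electronic energy above the separated molecules at B3LYP-D3(BJ)/def2-SVP in the gas phase on path 1, 0.2 kcal/mol, and that on path 2, 0.1 kcal/mol, are about the same.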